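How high is the barrier for `C[N-:9][N+:1]#[C:5]C(F)(F)F.C[C:2](c1cccs1)=[O:6]>>C[N:9]1[N:1]=[C:5](C(F)(F)F)[O:6][C@@:2]1(C)c1cccs1`, and how far does that number differ from one level of theory to another?

Start with the bonds. Two new bonds have to form, C5-O6 and N9-C2. No bond is drawn as breaking outright: O6-C2 drops to a single bond, and C5-N1 is drawn triple in `C[N-:9][N+:1]#[C:5]C(F)(F)F` and double in `C[N:9]1[N:1]=[C:5](C(F)(F)F)[O:6][C@@:2]1(C)c1cccs1`. Follow the atoms around and the new ring of the drawn product holds N9, N1, C5, O6 and C2, which makes five atoms. C5 carries the trifluoromethyl group throughout, N9 keeps its methyl group, and C2 bears a methyl group and the thiophene ring.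

The step drawn here, read from left to right, is a 1,3-dipolar cycloaddition of a nitrile imine to a carbonyl group.

At the saddle point the reacting atoms form a ring of five atoms. That saddle point and the minima on both sides were optimised at B3LYP-D3(BJ)/def2-SVP, and every other level here is a single point on those geometries.

What, then, does the geometry's own level give for this ring closure? Unless the sentence names something else, read every energy as electronic energy at B3LYP-D3(BJ)/def2-SVP in the gas phase and every barrier as measured from the separated molecules. The calculation gives a barrier that comes to 4.5 kcal/mol above the separated molecules, in electronic energy at B3LYP-D3(BJ)/def2-SVP in the gas phase. For the whole step it has a reaction energy of -47.0 kcal/mol between the separate, relaxed molecules of the two sides, in electronic energy at B3LYP-D3(BJ)/def2-SVP in the gas phase.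

Now keep the structures and change the level, one at a time. How far does each one stand from the figure we started with? The first comes out with a barrier that comes to 12.9 kcal/mol above the separated molecules, in electronic energy at B3LYP/6-31G(d)//B3LYP-D3(BJ)/def2-SVP in the gas phase. Set against B3LYP-D3(BJ)/def2-SVP, B3LYP/6-31G(d)//B3LYP-D3(BJ)/def2-SVP raises the barrier, counted from the separated molecules, by 8.4 kcal/mol; both barriers are in electronic energy in the gas phase. The whole step carries a reaction energy of -37.4 kcal/mol between the separate, relaxed molecules of the two sides, in electronic energy at B3LYP/6-31G(d)//B3LYP-D3(BJ)/def2-SVP in the gas phase.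

Next comes a barrier that comes to 12.8 kcal/mol above the separated molecules, in electronic energy at B3LYP/def2-SVP//B3LYP-D3(BJ)/def2-SVP in the gas phase. Set against B3LYP-D3(BJ)/def2-SVP, B3LYP/def2-SVP//B3LYP-D3(BJ)/def2-SVP raises the barrier, counted from the separated molecules, by 8.3 kcal/mol; both barriers are in electronic energy in the gas phase. Beside it stands a reaction energy of -37.7 kcal/mol between the separate, relaxed molecules of the two sides, in electronic energy at B3LYP/def2-SVP//B3LYP-D3(BJ)/def2-SVP in the gas phase.

Three levels remain. What does each of them say about the same saddle point? We begin with a barrier that comes to 10.3 kcal/mol above the separated molecules, in electronic energy at B3LYP-D3(BJ)/def2-TZVP//B3LYP-D3(BJ)/def2-SVP in the gas phase. Set against B3LYP-D3(BJ)/def2-SVP, B3LYP-D3(BJ)/def2-TZVP//B3LYP-D3(BJ)/def2-SVP raises the barrier, counted from the separated molecules, by 5.8 kcal/mol; both barriers are in electronic energy in the gas phase. For the whole step there is a reaction energy of -38.8 kcal/mol between the separate, relaxed molecules of the two sides, in electronic energy at B3LYP-D3(BJ)/def2-TZVP//B3LYP-D3(BJ)/def2-SVP in the gas phase.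

The second of the three yields a barrier that comes to 9.8 kcal/mol above the separated molecules, in electronic energy at PBE0-D3(BJ)/def2-TZVP//B3LYP-D3(BJ)/def2-SVP in the gas phase. Set against B3LYP-D3(BJ)/def2-SVP, PBE0-D3(BJ)/def2-TZVP//B3LYP-D3(BJ)/def2-SVP raises the barrier, counted from the separated molecules, by 5.3 kcal/mol; both barriers are in electronic energy in the gas phase. The step as a whole shows a reaction energy of -48.8 kcal/mol between the separate, relaxed molecules of the two sides, in electronic energy at PBE0-D3(BJ)/def2-TZVP//B3LYP-D3(BJ)/def2-SVP in the gas phase.

The third one closes the series with a barrier that comes to 13.6 kcal/mol above the separated molecules, in electronic energy at M06-2X/def2-TZVP//B3LYP-D3(BJ)/def2-SVP in the gas phase. Set against B3LYP-D3(BJ)/def2-SVP, M06-2X/def2-TZVP//B3LYP-D3(BJ)/def2-SVP raises the barrier, counted from the separated molecules, by 9.1 kcal/mol; both barriers are in electronic energy in the gas phase. Its figure for the whole step is a reaction energy of -50.5 kcal/mol between the separate, relaxed molecules of the two sides, in electronic energy at M06-2X/def2-TZVP//B3LYP-D3(BJ)/def2-SVP in the gas phase.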